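`CC(=O)N(C)[CH:7]=[CH2:6].FC(F)(F)[C:3](=[O:9])[O:10][OH:1]>>CC(=O)N(C)[C@@H:7]1[CH2:6][O:1]1.FC(F)(F)[C:3]([OH:9])=[O:10]`

`N#Cc1ccc([CH:7]=[CH2:6])cc1.FC(F)(F)[C:3](=[O:9])[O:10][OH:1]>>N#Cc1ccc([C@H:7]2[CH2:6][O:1]2)cc1.FC(F)(F)[C:3]([OH:9])=[O:10]`

Read from left to right, both reactions drawn here are of one class: each is an epoxidation of an alkene by a peracid (the Prilezhaev reaction).

One group is exchanged between the two drawings: the substituent on C7 is acetyl(methyl)amino in the acetyl(methyl)amino member and 4-cyanophenyl in the 4-cyanophenyl member. It stands directly on a reacting atom: C7 is one of the two alkene carbons that take up O1, and C6, the other, is a methylene end. In the acetyl(methyl)amino member the alkene is part of an acetamide whose nitrogen bears a methyl group and is bonded to C7. In the 4-cyanophenyl member C7 is bonded to a benzene ring, and the cyano group stands on the ring carbon opposite that point of attachment.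

The oxidant is the same molecule in both reactions: a peracid whose carbonyl carbon C3 carries a trifluoromethyl group, a double bond to O9 and a single bond to O10, with the chain continuing from O10 to O1 and from O1 to H1. The bond changes are common to both members. C6-O1 and C7-O1 form, O1-O10 breaks, O1-H1 breaks and H1-O9 forms. C6-C7 drops to a single bond, C3-O9 drops to a single bond, and O10-C3 rises to a double bond.

Each reaction gives two products. One is an epoxide, a three-membered ring of two carbons and one oxygen. In it, C7 keeps the varied group and C6 remains a methylene unit, each bonded to O1. The other is trifluoroacetic acid, identical for both members, with the former H1 on O9.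

The barriers are told in electronic energy, all of them at B3LYP-D3(BJ)/def2-SVP; gaps of 1.0 kcal/mol or less are left uncalled; one set of geometries, from the gas phase, serves both media; the zero of both barriers is the separated molecules.

The barriers in the gas phase are 3.2 kcal/mol for the acetyl(methyl)amino member and 8.1 kcal/mol for the 4-cyanophenyl member, a gap of 4.9 kcal/mol with the acetyl(methyl)amino member as the lower.

In a conductor-like polarizable continuum model of toluene, the acetyl(methyl)amino member has a barrier of 2.4 kcal/mol and the 4-cyanophenyl member one of 7.0 kcal/mol; between the two lies a gap of 4.6 kcal/mol, the acetyl(methyl)amino member being the lower.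

With the change of medium the acetyl(methyl)amino member's barrier moves by -0.8 kcal/mol and the 4-cyanophenyl member's by -1.1 kcal/mol; with its sign, as the 4-cyanophenyl member's barrier less the acetyl(methyl)amino member's, the gap reads +4.9 kcal/mol and then +4.6 kcal/mol: a move of 0.3 kcal/mol.

Among 549 counted pairs that 402 reactions of the class form, a gap moves by 0.3 kcal/mol in the median where a barrier moves by 0.8 kcal/mol (sizes alone), and by 0.7 kcal/mol or less in eight pairs of ten; the order that is called in the gas phase, in 388 pairs, stands in the conductor-like model of toluene in 357, is turned round in none and is too close to call in 31; the count holds this pair too.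

When a further pair of the class is taken up, the gap in the conductor-like model of toluene is usually found within 0.7 kcal/mol of the gap in the gas phase; against a gap's 0.3 kcal/mol, a barrier's own median move is 0.8 kcal/mol: twice as much or more; these numbers leave aside how near the continuum model comes to the truth.

Worked on this pair: a move of 0.3 kcal/mol, within the 0.7 kcal/mol that eight of ten keep; and the order stands: the lower barrier is the acetyl(methyl)amino member's in the gas phase and in the conductor-like model of toluene.

How often such an estimate holds was counted on some computed cases of the class; for further cases it may hold less often.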